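An acetyl group on one end of a three-atom chain and a methyl group on the other, a chlorine atom on one alkyne carbon and a hydrogen on the other: these are the groups at the reacting atoms of `CC(=O)[C:8]#[N+:6][N-:3]C.Cl[C:1]#[CH:7]>>CC(=O)[c:8]1[n:6][n:3](C)[cH:7][c:1]1Cl`. As drawn, from left to right, this step is a 1,3-dipolar cycloaddition of a nitrile imine to an alkyne. The nitrile imine is the chain of C8, N6 and N3. C8 carries the acetyl group through a carbon-carbon single bond and is joined to N6 by a triple bond as drawn. N6 bears the formal positive charge and has no substituent. N3, joined to N6 by a single bond, bears the formal negative charge and the methyl group. The alkyne has two carbons: C1 carries the chlorine atom, C7 carries the one hydrogen, and C1-C7 is a triple bond. The two ends of the chain differ, and so do the two ends of the alkyne. The pairing as drawn joins the carbon with the acetyl group to the carbon with the chlorine atom, and the nitrogen with the methyl group to the carbon with the hydrogen. Two bonds form: C8-C1 and N3-C7. The product is a neutral five-membered ring of C8, N6, N3, C7 and C1, with the acetyl group on C8, the chlorine atom on C1, the hydrogen on C7 and the methyl group on N3. C8-N6 and C1-C7, triple bonds in the reactants as drawn, are the two double bonds of a Kekulé drawing of this ring. In this class two molecules meet at the saddle point; level, geometries and harmonic frequencies: B3LYP-D3(BJ)/def2-SVP, gas phase; both barriers count from the separated molecules. Zero-point energy is what a molecule's vibrations keep at absolute zero; a barrier takes in its change from starting point to saddle point. In electronic energy 6.9 kcal/mol, with zero-point energy 7.3 kcal/mol: this reaction's correction comes to +0.4 kcal/mol. Over 108 counted reactions of the class: a median of +0.8 kcal/mol, +0.5 kcal/mol to +1.1 kcal/mol for four in five. Adding 0.8 kcal/mol to the electronic barrier of each of these reactions gave the one with zero-point energy to within 0.3 kcal/mol in at least four cases in five: the margin to keep. Here: 6.9 kcal/mol plus 0.8 kcal/mol makes 7.7 kcal/mol, against 7.3 kcal/mol computed: 0.4 kcal/mol apart, outside the margin.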